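A: In `C[C@H:9]1[CH:6]=[C:1](C2OCCO2)[CH2:3][N:2]=[N:5]1>>C/[CH:9]=[CH:6]/[C:1](C1OCCO1)=[CH2:3].[N:2]#[N:5]`, C9-N5 breaks and C3-N2 breaks, and no atom pair that is unbonded as drawn ends up bonded.

B: Where do those two bonds sit in the reactant?

A: Both belong to one six-membered ring, drawn as C9, C6, C1, C3, N2, N5 and back to C9. Each joins a ring carbon to a nitrogen of the N2-N5 double bond, so cutting both releases the two nitrogens as one unit.

B: What becomes of those nitrogens?

A: N2-N5 is drawn as a double bond in the ring and as the triple bond of dinitrogen in the product. Each nitrogen gives up its bond to carbon and gains a bond to its partner.

B: And the four carbons left behind?

A: They stay a chain: C9, C6, C1, C3. In the reactant the one double bond among them is C6-C1. In the product C6-C1 drops to a single bond, C9-C6 rises to a double bond and C1-C3 rises to a double bond. That makes a diene with C9 and C3 at its ends, the same two carbons that held the nitrogens.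

B: Read backwards, then, is this dinitrogen adding across the ends of a diene?

A: As drawn, yes: a four-carbon unit and a two-nitrogen unit are joined at two points to make the six-membered ring.

B: Where are the substituents?

A: C9 carries a methyl group and one hydrogen and is a stereocentre in the reactant; in the product it is an alkene carbon, drawn with E geometry at C9-C6. C1 carries a dioxolane ring through the carbon between its two oxygens, and that ring appears unchanged on both sides. C3 is a ring methylene in the reactant and the terminal methylene of the diene in the product.

B: How high is the pass?

A: No structure was relaxed in a solvent: each number there rests on single points at the gas-phase geometries and is set against the gas phase; energies are electronic, at B3LYP-D3(BJ)/def2-SVP, the barrier counted from the minimum at the reactant end of the path; 0.5 kcal/mol or less counts as about the same. The calculation finds a barrier of 8.8 kcal/mol in the gas phase for this step.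

B: That saddle point links the six-membered ring to the diene and dinitrogen.

A: In acetonitrile the conductor-like model raises the barrier by 2.0 kcal/mol and SMD raises it by 2.5 kcal/mol.

B: In toluene the conductor-like model raises the barrier by 1.1 kcal/mol and SMD raises it by 1.3 kcal/mol.

A: Acetonitrile leaves the barrier 0.9 kcal/mol above where toluene leaves it, both in the conductor-like model.

B: By charge is meant the IAO charge.

A: The labelled atoms are the ring atoms C9, C6, C1, C3, N2 and N5 as drawn, and at them C9-N5 and C3-N2 break, C9-C6 and C1-C3 rise to double bonds, C6-C1 drops to a single bond and N2-N5 rises to a triple bond.

B: At the transition state the labelled atoms bear about as much charge, signs aside, as at the reactant end of the path.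

A: In every 100 steps computed alike whose labelled atoms bear about as much charge, signs aside, at the transition state, acetonitrile in the conductor-like model lowers the barrier in 51, raises it in 16 and leaves it about the same in 33: this step belongs to the 16 with the higher barrier; in SMD acetonitrile raises this step's barrier.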